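Exam question: how high is the barrier to ring opening in these six compounds, and which other quantity changes along with it from member to member?

Take the acetyl member, `CC(=O)[C@@H:9]1[CH2:2][C:1](c2ccccc2)=[N:6]1`. C1 bears a phenyl group and is double-bonded to N6, C2 is a methylene carbon, and C9 bears one hydrogen and the acetyl group. The phenyl group on C1 and the methylene carbon C2 recur in all six members, and only the group on C9 varies. Every reactant is drawn as a four-membered ring with one carbon-nitrogen double bond.

The reaction has the same form in each member, here `CC(=O)[C@@H:9]1[CH2:2][C:1](c2ccccc2)=[N:6]1>>CC(=O)/[CH:9]=[N:6]\[C:1](c1ccccc1)=[CH2:2]`. The C2-C9 bond breaks, and no bond forms as drawn. C2-C1 rises to a double bond, N6-C9 rises to a double bond, and C1-N6 drops to a single bond. The ring opens into a chain running C2, C1, N6, C9, as in `C=C(/N=C\C(C)=O)c1ccccc1`.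

The varying group sits on C9, one end of the bond that breaks, and C9 is also bonded to N6. What differs is the atom bound to C9. The methoxycarbonyl member `COC(=O)[C@H:9]1[CH2:2][C:1](c2ccccc2)=[N:6]1` and the formyl member `O=C[C@@H:9]1[CH2:2][C:1](c2ccccc2)=[N:6]1` share with the acetyl member a carbonyl carbon on C9. The nitro member `O=[N+]([O-])[C@H:9]1[CH2:2][C:1](c2ccccc2)=[N:6]1` binds C9 to the nitrogen of its nitro group. The bromo member `Br[C@H:9]1[CH2:2][C:1](c2ccccc2)=[N:6]1` and the fluoro member `F[C@@H:9]1[CH2:2][C:1](c2ccccc2)=[N:6]1` carry a halogen directly on C9.

How high is the barrier in each member? For what comes now, energies are given in electronic energy at ωB97M-V/def2-TZVP//B3LYP-D3(BJ)/def2-SVP in the gas phase, unless something else is named, and a barrier is counted from the reactant at its lowest located minimum. For the acetyl and bromo pair, the barrier in electronic energy above the reactant at its lowest located minimum at ωB97M-V/def2-TZVP//B3LYP-D3(BJ)/def2-SVP in the gas phase for the acetyl member, 37.1 kcal/mol, is lower than that for the bromo member, 45.4 kcal/mol. For the formyl and fluoro pair, the barrier in electronic energy above the reactant at its lowest located minimum at ωB97M-V/def2-TZVP//B3LYP-D3(BJ)/def2-SVP in the gas phase for the formyl member, 36.0 kcal/mol, is lower than that for the fluoro member, 44.3 kcal/mol. Turning to the two members still open, the barrier in electronic energy above the reactant at its lowest located minimum at ωB97M-V/def2-TZVP//B3LYP-D3(BJ)/def2-SVP in the gas phase for the methoxycarbonyl member, 36.3 kcal/mol, is lower than that for the nitro member, 39.4 kcal/mol. Across the series the calculation finds a range of 9.4 kcal/mol between the lowest and the highest value of the barrier in electronic energy above the reactant at its lowest located minimum at ωB97M-V/def2-TZVP//B3LYP-D3(BJ)/def2-SVP in the gas phase in the series.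

Now the reaction energies. In rising order of the reaction energy in electronic energy between the separate, relaxed molecules of the two sides at ωB97M-V/def2-TZVP//B3LYP-D3(BJ)/def2-SVP in the gas phase: the fluoro member, -0.9 kcal/mol; the bromo member, 0.6 kcal/mol; the formyl member, 4.3 kcal/mol; the acetyl member, 5.9 kcal/mol, and the methoxycarbonyl member, 6.1 kcal/mol, about the same; the nitro member, 8.5 kcal/mol. Does the reaction energy go along with the barrier here?

Among the six members, in eight of the thirteen pairs that differ in both, the lower barrier in electronic energy above the reactant at its lowest located minimum at ωB97M-V/def2-TZVP//B3LYP-D3(BJ)/def2-SVP in the gas phase goes with the higher reaction energy between the separate, relaxed molecules of the two sides, in the other five with the lower: the two do not go one way together.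

Next comes the charge on C9, the carbon that bears the group. Here the charges are IAO charges and the bond orders are of Wiberg's kind, in the IAO basis, at B3LYP-D3(BJ)/def2-SVP. The transition state is central in all six members. In the acetyl, methoxycarbonyl and formyl members the transition state has the s-cis shape. In rising order of the charge on C9 at the transition state: the acetyl member, -0.01 e, and the bromo member, -0.01 e, and the formyl member, 0.00 e, and the methoxycarbonyl member, 0.00 e, about the same; the nitro member, 0.06 e; the fluoro member, 0.32 e. Does the charge on C9 at the transition state go along with the barrier?

Among the six members, in seven of the nine pairs that differ in both, the lower barrier in electronic energy above the reactant at its lowest located minimum at ωB97M-V/def2-TZVP//B3LYP-D3(BJ)/def2-SVP in the gas phase goes with the more negative charge on C9 at the transition state, in the other two with the more positive; in four further pairs the barrier differs though that charge does not.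

The other end of the breaking bond is C2. The three members with a carbonyl carbon on C9 carry a charge of -0.31 e on C2 at the transition state of the acetyl member, a charge of -0.31 e on C2 at the transition state of the methoxycarbonyl member and a charge of -0.30 e on C2 at the transition state of the formyl member. The remaining three carry a charge of -0.30 e on C2 at the transition state of the nitro member, a charge of -0.33 e on C2 at the transition state of the bromo member and a charge of -0.37 e on C2 at the transition state of the fluoro member. Does the charge on C2 at the transition state go along with the barrier?

Among the six members, in six of the seven pairs that differ in both, the lower barrier in electronic energy above the reactant at its lowest located minimum at ωB97M-V/def2-TZVP//B3LYP-D3(BJ)/def2-SVP in the gas phase goes with the less negative charge on C2 at the transition state, in the other one with the more negative; in six further pairs the barrier differs though that charge does not.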